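Given `C[C@@]12C[C@@H]1[O:5][C@@H:9]2[CH3:2]>>C[C@@]12C[C@@H]1[O+:5]=[C-:9]2.[CH4:2]`, how high is the barrier, and what margin do I keep on a further step of this class?

Start with the bonds: C2-H9 has to form, and C9-H9 and C2-C9 have to break. A class here gathers steps in which the same bonds change; in this step a carbon-hydrogen bond forms, a carbon-carbon bond breaks, a carbon-hydrogen bond breaks and a carbon-oxygen single bond becomes a double bond; its fellow members are steps that start from one molecule, from two public data sets, recomputed here. The class takes in which changing bonds share an atom and leaves out all else in a structure; in size the members go up to 10 non-hydrogen atoms.

The reactant `[CH3:2][C@H:9]1[O:5][C@H]2C[C@]21C` is a single bicyclic molecule of seven non-hydrogen atoms, in which a four-membered ring and a three-membered ring share a carbon-carbon bond. The four-membered ring holds O5, C9, a quaternary carbon and a methine carbon. O5 is an uncharged ether oxygen, with single bonds to C9 and to the methine carbon. The three-membered ring consists of the methine carbon, the quaternary carbon and a methylene carbon, and the quaternary carbon bears a methyl group of its own. C9 has four neighbours: O5, the quaternary ring carbon, the hydrogen H9 and the methyl carbon C2, which carries three further hydrogens. At the saddle point, C2, H9 and C9 form a three-membered ring of reacting atoms, and O5 lies outside it. One product is methane, `[CH4:2]`, where C2 bears four hydrogens, the former H9 among them. In the other product, `C[C@]12[C-:9]=[O+:5][C@H]1C2`, C9 has only two neighbours, the quaternary ring carbon and O5. C9-O5 rises to a double bond, drawn with a formal positive charge on O5 and a formal negative charge on C9.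

In this class one molecule passes through the saddle point; level, geometries and harmonic frequencies: B3LYP-D3(BJ)/def2-SVP; an ideal gas, 298.15 K, 1 atm; barriers count from the minimum at the reactant end of the path. The Gibbs free energy of activation is the electronic barrier plus the changes in zero-point energy and thermal enthalpy, plus the entropy term, which is minus the temperature times the change in entropy. A correction of -6.1 kcal/mol leads from this step's barrier of 87.7 kcal/mol in electronic energy to 81.6 kcal/mol in free energy. Taken alone the entropy term amounts to -1.3 kcal/mol; with one molecule, translation is kept and rotation nearly so, and what changes is vibration. 199 steps of the class are counted: their median correction is -4.2 kcal/mol, and four of five run from -6.1 kcal/mol to -3.2 kcal/mol; this step's correction lies at the lower end of that range. With only the electronic barrier of a further step in hand: take off 4.2 kcal/mol, keep 1.9 kcal/mol as margin; at least four of five counted steps lay inside. 87.7 kcal/mol less 4.2 kcal/mol leaves 83.5 kcal/mol; computed: 81.6 kcal/mol; the gap, 1.9 kcal/mol, lies inside the margin.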